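The cyanomethyl member: `N#CC[C:5]1(CC#N)[CH:3]=[CH:4][CH:10]=[CH:8][CH2:1][S:6]1(=O)=O>>N#CC[C:5](CC#N)=[CH:3]/[CH:4]=[CH:10]\[CH:8]=[CH2:1].O=[S:6]=O`

The cyano member: `N#C[C:5]1(C#N)[CH:3]=[CH:4][CH:10]=[CH:8][CH2:1][S:6]1(=O)=O>>N#C[C:5](C#N)=[CH:3]/[CH:4]=[CH:10]\[CH:8]=[CH2:1].O=[S:6]=O`

Read from left to right, both reactions drawn here are of one class: each is a cheletropic loss of sulfur dioxide from a 2,7-dihydrothiepine 1,1-dioxide to a hexa-1,3,5-triene whose middle double bond is cis along the chain.

What stays the same in both reactions is the ring and the way it comes apart. Each starting material is a seven-membered ring of six carbons and one sulfur, and the sulfur carries two oxygens. In the cyanomethyl member and the cyano member alike, S6 sits between C1, a ring methylene, and C5, a ring carbon with no hydrogen on it. The ring runs from C5 through C3, C4, C10, C8 and C1 back to S6, with double bonds at C3-C4 and C10-C8.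

Two bonds break: C5-S6 and C1-S6. The sulfur leaves the ring with its two oxygens, and no bond forms between atoms that were apart. Along the carbon chain, C5-C3, C4-C10 and C8-C1 each rise to a double bond, and C3-C4 and C10-C8 each drop to a single bond.

The one change between the members sits on C5, an atom that loses a bond. The cyano member has two cyano groups there, each joined to C5 through its own carbon. The cyanomethyl member has two cyanomethyl groups there, with a methylene between C5 and each nitrile carbon.

Each reaction gives two products: sulfur dioxide and an open-chain triene. The triene ends in a bare methylene at C1, and its other end is C5 with its two groups.

For either member a barrier is the height above the reactant at its lowest located minimum; each structure is optimised at B3LYP-D3(BJ)/def2-SVP, and the harmonic frequencies are computed on it at the same level; gaps of 1.0 kcal/mol or less are left uncalled; every barrier below is computed at B3LYP-D3(BJ)/def2-SVP in the gas phase; a zero-point-corrected energy holds the electronic energy and the zero-point energy of the harmonic vibrations.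

For the cyanomethyl member the barrier in electronic energy is 19.4 kcal/mol, for the cyano member it is 8.9 kcal/mol, a gap of 10.5 kcal/mol with the cyano member as the lower.

The cyanomethyl member comes to a barrier of 16.9 kcal/mol in the zero-point-corrected energy, the cyano member to one of 7.0 kcal/mol; between the two lies a gap of 9.9 kcal/mol, the cyano member being the lower.

With the change of the kind of energy the cyanomethyl member's barrier moves by -2.5 kcal/mol and the cyano member's by -1.9 kcal/mol; the gap, the cyano member's barrier less the cyanomethyl member's, goes from -10.5 kcal/mol to -9.9 kcal/mol: a move of 0.6 kcal/mol.

Over 128 counted pairs, made of 92 reactions of this class, a gap moves by 0.1 kcal/mol in the median where a barrier moves by 2.8 kcal/mol (sizes alone), and by 0.2 kcal/mol or less in eight pairs of ten; of the 67 pairs whose gap is called in electronic energy, the order is kept in the zero-point-corrected energy by 62, turned round by none and too close to call for 5; this pair is one of those counted.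

Where a further pair of the class comes in, the estimate of the gap in the zero-point-corrected energy is the gap in electronic energy, to within 0.2 kcal/mol in eight cases of ten; a barrier by itself moves by 2.8 kcal/mol in the median, at least twice as far as a gap (0.1 kcal/mol); these numbers are on the change of the kind of energy alone, not on how true the harmonic treatment is.

The gap of this pair moves by 0.6 kcal/mol, which lies beyond the 0.2 kcal/mol of eight in ten; and the order stands: the lower barrier is the cyano member's in electronic energy and in the zero-point-corrected energy.

How often such an estimate holds was counted on some computed cases of the class; for further cases it may hold less often.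

Outside that comparison, on the same geometries, the more reliable ωB97M-V/def2-TZVP gives electronic barriers of 35.0 kcal/mol for the cyanomethyl member and 24.1 kcal/mol for the cyano member.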